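`CC(=O)[C@H:5]1C[CH:4]=[CH:8][CH:9]=[CH:6]1>>CC(=O)[C:5]1=[CH:6][CH:9]=[CH:8][CH2:4]C1`

How far has H5 come from C5 toward C4 when the saddle point of this step is reached?

The starting molecule `CC(=O)[C@H:5]1C[CH:4]=[CH:8][CH:9]=[CH:6]1` is a six-membered carbon ring with two double bonds next to each other and two saturated ring carbons. One saturated carbon is C5, which carries the acetyl group and the hydrogen H5. The other is an unlabelled methylene group, which joins C5 to C4. Going round the ring the other way from C5 one meets C6, C9, C8 and C4 in turn.

Which bonds must change? H5-C5 breaks and H5-C4 forms. In the drawing C6-C9 drops to a single bond and C8-C4 drops to a single bond, while C5-C6 rises to a double bond and C9-C8 rises to a double bond. The product `CC(=O)[C:5]1=[CH:6][CH:9]=[CH:8][CH2:4]C1` is again a ring diene, now with the acetyl group on a doubly bonded carbon and with C4 as a second methylene group. In the transition state the acetyl carbonyl group is s-cis to the forming C5-C6 double bond.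

What do the bonds look like at three places along the path?

In the order reactant end of the path, transition state, product end, the bonds that change have these Wiberg orders (IAO basis, at B3LYP-D3(BJ)/def2-SVP): H5-C4 0.00, 0.41, 0.93; H5-C5 0.90, 0.43, 0.00; C5-C6 1.01, 1.31, 1.72; C9-C8 1.10, 1.40, 1.81; C6-C9 1.85, 1.50, 1.13; C8-C4 1.85, 1.42, 1.03.

The two bonds to H5 are the only ones that are made or cut outright. On the opening question the calculation finds that the bonds that form or break have come about equally far at the transition state: between 44% and 52% of their change in bond order.

Which motion carries the molecule over the saddle point? By the frequency analysis, the transition state has a single imaginary frequency of 1485i cm-1; of the stretching of the two forming and breaking bonds in that mode H5-C5 and H5-C4 make up the largest shares, 52% and 48%. Both bonds named there meet at the one migrating hydrogen, with the acetyl-bearing ring carbon at one side and the end carbon of the diene at the other.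

What happens meanwhile to the charges on these six atoms?

Reactant end of the path, transition state, product end: in that order, the named atoms' IAO charges, at B3LYP-D3(BJ)/def2-SVP, in e: H5 0.14, 0.13, 0.13; C5 -0.15, -0.10, -0.06; C6 -0.13, -0.11, -0.10; C9 -0.15, -0.17, -0.16; C8 -0.15, -0.12, -0.11; C4 -0.14, -0.18, -0.24.

Does any atom stand out on the climb? Among H5 and the five labelled ring carbons, no labelled atom's charge moves by as much as 0.10 e on the way to the transition state.

And how is the change divided between the two sides of the saddle point? In the computed charges, about half of the shift in charge on the named atoms is done by the transition state.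

How high is the climb? For this hydrogen migration from C5 to C4 the calculation gives a barrier of 41.7 kcal/mol in electronic energy above the reactant at its lowest located minimum at ωB97M-V/def2-TZVP//B3LYP-D3(BJ)/def2-SVP in the gas phase.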